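`COC(=O)c1ccc([C:7]#[N+:3][N-:6][C:4](OC)=[O:1])cc1`

The bond that has to be made is C7-O1, and no bond has to be broken outright: `COC(=O)c1ccc([C:7]#[N+:3][N-:6][C:4](OC)=[O:1])cc1>>COC(=O)c1ccc(-[c:7]2[o:1][c:4](OC)[n:6][n:3]2)cc1`. The step drawn here, read from left to right, is a ring closure of an N-acyl nitrile imine to a 1,3,4-oxadiazole. The ring closes through the carbonyl oxygen of the alkoxycarbonyl group on nitrogen, not through that group's alkoxy oxygen.

The reactant is an open chain of labelled atoms running from C7 through N3, N6 and C4 to O1. C7 carries the benzene ring, which has a methyl ester group at the opposite position, and C7 is triple-bonded to N3. N3 bears the formal positive charge and N6 the formal negative charge. C4 is the carbonyl carbon: it is singly bonded to N6, it carries a methoxy group, and it is double-bonded to O1. The two ends of the chain, C7 and O1, are the atoms that join. C4-O1 drops to a single bond, and N6-C4 rises to a double bond. C7-N3 is drawn triple on the left and double on the right. The formal charges on N3 and N6 are both gone from the drawing. What is new in the product is a five-membered ring of two carbons, two nitrogens and one oxygen, with C7 holding the benzene ring and C4 holding the methoxy group.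

Barriers from the reactant at its lowest located minimum, in electronic energy, in the gas phase, on geometries optimised at B3LYP-D3(BJ)/def2-SVP. 13.3 kcal/mol at M06-2X/def2-TZVP, 9.6 kcal/mol at ωB97M-V/def2-TZVP: this step's barrier moves by -3.7 kcal/mol between the two. The class's own record, 102 steps computed alike: a median move of -3.2 kcal/mol, eight of ten from -3.6 kcal/mol to -3.1 kcal/mol: this step lies under the lower end of that span. The barrier at M06-2X/def2-TZVP with the class's median added came within 0.4 kcal/mol of the barrier at ωB97M-V/def2-TZVP in eight of ten or more of these steps: allow for as much on a next step of the class. With nothing added this step's barriers at M06-2X/def2-TZVP and at ωB97M-V/def2-TZVP lie 3.7 kcal/mol apart; the class's median added gives a sum of 10.1 kcal/mol, 0.5 kcal/mol away: outside the allowance. This step is itself among the 102 steps counted.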